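Let us start with what you can read off the drawing of `Fc1cc(F)cc([C:9](/[CH:3]=[CH:6]\[CH:4]=[CH2:5])=[CH2:2])c1`. C9 carries the difluorophenyl ring, with its two fluorine atoms on the ring positions next to neither C9 nor each other. C9 is also doubly bonded to the methylene end C2 and singly bonded to C3. From C3 the chain runs through C6 and C4 to the other methylene end, C5. That gives you three double bonds in a row, and the middle one has its two chain ends on the same side.

What must happen to reach `Fc1cc(F)cc([C:9]2=[CH:3][CH:6]=[CH:4][CH2:5][CH2:2]2)c1`? The two methylene ends join: C5-C2 forms, and a six-membered carbocycle closes. C9-C2 drops to a single bond, and so do C6-C3 and C5-C4. C3-C9 rises to a double bond, and C4-C6 does the same. The aryl group stays on C9 throughout, and nothing in it changes as drawn.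

The saddle point and the minima on both sides were optimised at B3LYP-D3(BJ)/def2-SVP, and the other levels are single points on those structures. Before any energy, the convention: energies are given in electronic energy at B3LYP-D3(BJ)/def2-SVP in the gas phase, unless something else is named, and a barrier is counted from the reactant at its lowest located minimum.

Now the questions. How much does the barrier of this ring closure depend on the level you name with it? Which way does each change of level act?

Take the shifts in turn, beginning with the level nearest in name to the geometry's own: set against B3LYP-D3(BJ)/def2-SVP, B3LYP/6-31G(d)//B3LYP-D3(BJ)/def2-SVP moves the barrier, counted from the reactant at its lowest located minimum, by 0.4 kcal/mol, which counts as about the same, both in electronic energy in the gas phase. Next in line, set against B3LYP-D3(BJ)/def2-SVP, ωB97M-V/def2-TZVP//B3LYP-D3(BJ)/def2-SVP raises the barrier, counted from the reactant at its lowest located minimum, by 3.0 kcal/mol, both in electronic energy in the gas phase. For the remaining level, set against B3LYP-D3(BJ)/def2-SVP, ωB97X-D/def2-TZVP//B3LYP-D3(BJ)/def2-SVP raises the barrier, counted from the reactant at its lowest located minimum, by 3.2 kcal/mol, both in electronic energy in the gas phase.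

How high, then, is the barrier itself at each level? In the same order, keeping the structures of the saddle point and of the minima on both sides as B3LYP-D3(BJ)/def2-SVP gave them, the barrier in electronic energy above the reactant at its lowest located minimum in the gas phase is 23.8 kcal/mol at B3LYP-D3(BJ)/def2-SVP, 24.3 kcal/mol at B3LYP/6-31G(d), 26.9 kcal/mol at ωB97M-V/def2-TZVP and 27.1 kcal/mol at ωB97X-D/def2-TZVP.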